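We put the reaction on the board as drawn: `CO[C:7](=O)/[N:2]=[N:6]\C(C)[CH3:9]>>CO/[C:7]([O-])=[N:2]/[N@H+:6]1[C@H](C)[CH2:9]1`. Of the bond from a methyl carbon of the isopropyl group to its hydrogen and the two new bonds from these atoms to the neighbouring azo nitrogen, which has come furthest at the transition state?

A methyl ester joined to an azo group bearing an isopropyl group becomes a three-membered ring holding a protonated nitrogen. As drawn, N6-H9 forms, C9-N6 forms and C9-H9 breaks.

The Wiberg bond orders (IAO basis, at B3LYP-D3(BJ)/def2-SVP) of the bonds that change, each at the reactant end of the path, at the transition state and at the product end: N6-H9 0.00, 0.60, 0.88; C9-N6 0.01, 0.33, 0.88; C9-H9 0.96, 0.29, 0.00; C7-N2 0.99, 1.10, 1.32; N2-N6 1.93, 1.50, 1.02. As drawn, the carbonyl bond at C7 also changes, dropping to a single bond to a negatively charged oxygen.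

C9 is the methyl carbon of the isopropyl group, H9 the hydrogen it gives up, and N6 the azo nitrogen to which both become bonded; in the calculation, at the transition state C9-H9, which breaks, has gone through 70% of its change in bond order, the most among the bonds that form or break, and C9-N6, which forms, through 37%, the least.

The synchronicity at the transition state is 0.82: it is counted only over the bonds that form or break (N6-H9, C9-N6 and C9-H9), not over those that only change their order, and 1 would mean that all of them have gone through the same share of their change in bond order.

Again reactant end, transition state, product end of the path: the named atoms' IAO charges, at B3LYP-D3(BJ)/def2-SVP, in e: C7 0.55, 0.55, 0.53; N2 -0.14, -0.28, -0.49; N6 -0.07, -0.06, 0.02; H9 0.14, 0.22, 0.30; C9 -0.38, -0.34, -0.18.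

N2 is the azo nitrogen bonded to the ester carbon C7, and it stands outside the ring of the transition state; in the computed structures, the largest shift toward negative charge among the named atoms on the way to the transition state is N2's: 0.14 e.

The larger part of the shift in charge on the named atoms takes place after the transition state.

Added up over the changing bonds that end at one atom, the Wiberg orders at the reactant end of the path, at the transition state and at the product end come to: N2 (C7-N2 and N2-N6): 2.92, 2.60, 2.34, at the transition state neither lowest nor highest by as much as 0.10.

For this hydrogen transfer with closure at N6, we find a barrier of 58.6 kcal/mol in electronic energy above the minimum at the reactant end of the path at ωB97M-V/def2-TZVP//B3LYP-D3(BJ)/def2-SVP in the gas phase.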